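Read off the drawn structures, the two azides `COC[N:4]=[N+:6]=[N-:5]` and `Clc1ccc([N:4]=[N+:6]=[N-:5])cc1` differ in one group only. N4 bears a methoxymethyl group in the one and a 4-chlorophenyl group in the other, and N4 is itself a reacting atom that gains a bond. The methoxymethyl group is attached through its methylene carbon, the 4-chlorophenyl group through a ring carbon. Both members share the alkyne `FC(F)(F)OC[C:7]#[CH:1]`: C1 is the terminal carbon with its hydrogen, while C7 is the internal carbon, carrying a methylene group linked through oxygen to the trifluoromethyl group. The reaction as drawn is `COC[N:4]=[N+:6]=[N-:5].FC(F)(F)OC[C:7]#[CH:1]>>COC[n:4]1[n:6][n:5][cH:1][c:7]1COC(F)(F)F`: N4-C7 forms, N5-C1 forms, and the ring of `COCn1nncc1COC(F)(F)F` closes. The 4-chlorophenyl member runs the same way to `FC(F)(F)OCc1cnnn1-c1ccc(Cl)cc1`, with the same labels.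

The forecaster reasoned that an aryl ring conjugated with the azide would narrow both orbital gaps to the alkyne. The forecaster expected the para chlorine to strengthen the dipole as acceptor, and it judged that side the useful one against this alkyne. The forecaster argued that a saturated methoxymethyl group would leave the gaps wider. Bending toward the triple bond should cost the aryl azide some conjugation, but the forecaster judged that this penalty would weigh less than the electronic advantage. The forecaster concluded that the 4-chlorophenyl member would have the lower barrier, and it guessed a definite size for the gap.

The level is ωB97M-V/def2-TZVP//B3LYP-D3(BJ)/def2-SVP in the gas phase, the energies are given in electronic energy and a barrier is counted from the separated molecules, unless something else is named. As for the ranking of the two members, the blind forecast that the 4-chlorophenyl member would have the lower barrier does not hold: the barrier in electronic energy above the separated molecules at ωB97M-V/def2-TZVP//B3LYP-D3(BJ)/def2-SVP in the gas phase for the methoxymethyl member, 16.7 kcal/mol, is lower than that for the 4-chlorophenyl member, 18.1 kcal/mol. The blind forecast of 1.5 kcal/mol for the gap by which the 4-chlorophenyl member would lie below the other, both barriers taken in electronic energy above the separated molecules at ωB97M-V/def2-TZVP//B3LYP-D3(BJ)/def2-SVP in the gas phase, came out 2.9 kcal/mol too large. From one member to the other, the barrier in electronic energy above the separated molecules at ωB97M-V/def2-TZVP//B3LYP-D3(BJ)/def2-SVP in the gas phase of the 4-chlorophenyl member lies 1.4 kcal/mol above that of the methoxymethyl member.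

The transition states come next. The bond orders are of Wiberg's kind, in the IAO basis and the charges are IAO charges, at B3LYP-D3(BJ)/def2-SVP. The changed group stands on N4. The bond to ask about now is N4-C7, with N5-C1 as its partner in the same step. N5-C1 and N4-C7 are about equally far along at the transition state of the methoxymethyl member. The evenness of the change across these two bonds has its own measure in the calculation, the synchronicity. The synchronicity at the transition state of the methoxymethyl member, 0.95, is larger than that at the transition state of the 4-chlorophenyl member, 0.88. Several further quantities can be set side by side at the saddle points. The two members are about the same in the mean share of their change in bond order that the two forming bonds have made, the charge on N5, the charge on C7 and the charge on C1, all at the transition state. On the position along the path, the transition state is early in both members. The atom carrying the changed group has its own charge. The charge on N4 at the transition state of the methoxymethyl member, -0.23 e, is more negative than that at the transition state of the 4-chlorophenyl member, -0.19 e. The step ends at the drawn products, and there the reaction energy in electronic energy between the separate, relaxed molecules of the two sides at ωB97M-V/def2-TZVP//B3LYP-D3(BJ)/def2-SVP in the gas phase for the methoxymethyl member, -77.4 kcal/mol, is lower than that for the 4-chlorophenyl member, -73.8 kcal/mol. A second pair of barriers closes the comparison: the barrier in electronic energy above the separated molecules at B3LYP-D3(BJ)/def2-SVP in the gas phase for the 4-chlorophenyl member, 11.5 kcal/mol, is higher than that for the methoxymethyl member, 9.5 kcal/mol.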